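What could the forecaster see, and what not? It had the two drawn structures, `C[C:6](=O)[C@@H:8](C)[C:3](N)=[C:7](C)C` and `C/C=C(\N)C(C)(C)C(C)=O`, the list of bonds that change, and the kind of number that was asked for. It had no geometry of the saddle point and no energy. Whatever it said about these had to be reasoned out of the drawing alone.

The drawing itself says this. The acetyl carbon C6 is bonded to C8 in the reactant and to C7 in the product. The bond C8-C6 breaks and the bond C6-C7 forms. Between C8 and C7 lies C3, which bears the amino group. C3-C7 drops to a single bond, and C8-C3 rises to a double bond. The reacting atoms C6, C8, C3 and C7 form a ring of four atoms at the transition state.

How did the reasoning go from there? The forecaster pictured the acetyl carbon bridging both ends of the three-carbon unit at once. It reasoned that such a shift of a carbon group should be intrinsically difficult, since a single carbon could not easily keep bonding to both ends while the framework reorganizes. The forecaster thought that the amino group would make the shift feasible by feeding electrons into the three-carbon unit as the old bond lengthens. It expected the arrangement to look like a pair of ions joined by two long partial bonds, and it expected this to cost a great deal without a medium around it. Both partial bonds should be long, the forecaster argued, and the forming one should be somewhat the longer, since the methyl groups on C7 and C8 would push the acetyl group away. On the two ends of the path, the forecaster judged the trade of substitution patterns to be roughly even, so the transition state should sit near the middle.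

What has to be known to test this? To begin with, where C6 stands between its two partners. In the optimised structures the old bond starts from a C8-C6 distance of 1.54 Å at the reactant end of the path, and the new one ends at a C6-C7 distance of 1.55 Å at the product end of the path. The saddle point has a C6-C7 distance of 1.88 Å at the transition state. For this forming bond, the forecast of 2.25 Å for C6-C7 came out 0.37 Å too long. The bond on the other side of C6 shows a C8-C6 distance of 1.85 Å. The forecast of 2.15 Å for C8-C6 came out 0.30 Å too long.

A length alone does not say how much bonding is left. What does? A word on definitions: the bond orders are of Wiberg's kind, in the IAO basis and the charges are IAO charges, at B3LYP-D3(BJ)/def2-SVP. At the saddle point the analysis assigns a bond order of 0.56 for C6-C7 at the transition state and a bond order of 0.58 for C8-C6. Set against the two ends of the path, C6-C7 has covered 60% of the way to its product bond order, and C8-C6 has covered 40% of the way to its product bond order. On average the two forming and breaking bonds stand at 50% of their change in bond order. As to where the saddle point lies on the path, the blind forecast that the transition state would be central holds: the transition state is central.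

Does charge move onto or off the migrating carbon? The calculation puts 0.39 e on C6 at the reactant end of the path and 0.34 e on C6 at the transition state. Its old partner carries -0.15 e on C8 at the reactant end of the path and -0.23 e on C8 at the transition state.

That leaves the energies, and they need a convention: what follows is electronic energy at ωB97M-V/def2-TZVP on geometries from B3LYP-D3(BJ)/def2-SVP in the gas phase wherever nothing else is named, with each barrier counted from the minimum at the reactant end of the path. How do the two ends of the path compare? The computed answer is a reaction energy of -1.4 kcal/mol in electronic energy between the minima at the two ends of the path at ωB97M-V/def2-TZVP//B3LYP-D3(BJ)/def2-SVP in the gas phase. How high is the climb, and does it depend on the functional? One functional yields a 48.1 kcal/mol barrier in electronic energy above the minimum at the reactant end of the path at M06-2X/def2-TZVP//B3LYP-D3(BJ)/def2-SVP in the gas phase. The reference level has a 48.3 kcal/mol barrier in electronic energy above the minimum at the reactant end of the path at ωB97M-V/def2-TZVP//B3LYP-D3(BJ)/def2-SVP in the gas phase. On that height, the blind forecast of 38.0 kcal/mol for the barrier in electronic energy above the minimum at the reactant end of the path at ωB97M-V/def2-TZVP//B3LYP-D3(BJ)/def2-SVP in the gas phase came out 10.3 kcal/mol too low.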